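The bonds to be made and broken can be read straight from the drawing: `C/[N+:2]([O-:7])=[CH:9]/C#N.C1[CH:3]=[CH:6]1>>C[N:2]1[O:7][C@H:6]2C[C@H:3]2[C@@H:9]1C#N`. The step drawn here, read from left to right, is a 1,3-dipolar cycloaddition of a nitrone to an alkene. Two bonds form: C9-C3 joins the carbon end of the nitrone to one alkene carbon, and O7-C6 joins the nitrone oxygen to the other. Two drawn double bonds go in the same step: C9-N2 drops to a single bond, and C3-C6 drops to a single bond.

Look at the nitrone as a bench chemist looks at a starting material. N2 carries a methyl group and the formal positive charge, and it is bonded to O7, which carries the formal negative charge. C9 bears one hydrogen and a cyano group. The alkene partner is cyclopropene, a three-membered carbon ring. Its double bond is C3-C6, each of those two carbons bears one hydrogen, and the third ring atom is an unlabelled methylene carbon. The ring carries no substituent, so the drawing tells the two alkene carbons apart by their labels alone. At the saddle point the reacting atoms form a ring of five atoms, and its shape is endo.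

The product has no formal charges. Its new five-membered ring holds N2, O7, C6, C3 and C9, and it shares C3-C6 with the three-membered carbon ring. C9 now bears C3 beside its hydrogen and cyano group, C6 now bears O7, and N2 keeps its methyl group. C3, C6 and C9 are stereocentres, each drawn with a defined configuration.

On geometries from B3LYP-D3(BJ)/def2-SVP throughout: electronic energies in the gas phase, with barriers from the separated molecules. This step's barrier is 10.6 kcal/mol at B3LYP/def2-SVP and 3.6 kcal/mol at B3LYP-D3(BJ)/def2-SVP: it moves by -7.0 kcal/mol. Eight of ten of the 299 steps of its class computed alike show a move between -10.1 kcal/mol and -7.3 kcal/mol, with a median of -8.6 kcal/mol: this step lies over the upper end of that span. What to allow for on a next step of this class computed alike: 1.5 kcal/mol around the barrier at B3LYP/def2-SVP with the class's median added, as in eight of ten or more of these steps. For this step the sum is 2.0 kcal/mol and the barrier at B3LYP-D3(BJ)/def2-SVP 3.6 kcal/mol: 1.6 kcal/mol apart, outside the allowance; with nothing added the two barriers lie 7.0 kcal/mol apart; this step is itself among the 299 steps counted.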